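A: The reactant is `C=[CH:1][C:4](=O)[NH:8][N:9]([CH3:2])O`. On seeing it, the forecaster thought of a fragmentation in one motion around a ring of six atoms.

B: Which six?

A: H2, C2, N9, N8, C4 and C1. Written with labels, the step is `C=[CH:1][C:4](=O)[NH:8][N:9](O)[CH3:2]>>O[N:9]=[CH2:2].C=[CH2:1].O=[C:4]=[NH:8]`. C1-H2 forms. C2-H2, N9-N8 and C4-C1 break. Three molecules result: `C=NO`, `C=C` and `N=C=O`.

B: What did the forecaster make of the barrier?

A: The forecaster reasoned that breaking three single bonds at once would be costly. It thought the methyl carbon would be a poor giver of hydrogen. Against that, the forecaster judged the nitrogen-nitrogen bond to be weak, and it thought that the hydroxyl group and the carbonyl side would help the emerging double bonds. The forecaster weighed these against each other and expected a barrier in between.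

B: And the geometry?

A: The forecaster pictured the hydrogen about equally shared between its two carbons, so the forming bond should be somewhat stretched beyond its final length. It expected C4-C1 to be clearly elongated but not broken, since it thought that the hydrogen shift and the heavy-atom cleavages would go in one motion. The forecaster concluded that the transition state would be central.

B: Then the saddle point itself. What do the four bonds look like?

A: The calculation gives C1-H2 at 1.37 Å and C2-H2 at 1.37 Å and N9-N8 at 2.48 Å and C4-C1 at 1.59 Å at the transition state.

B: I want bond orders too. What is meant by them?

A: A convention for that: by bond order is meant the Wiberg bond order in the IAO basis, by charge the IAO charge, at B3LYP-D3(BJ)/def2-SVP on the data set's geometries. On the hydrogen, the calculation gives a C1-H2 bond order of 0.41 at the transition state and a C2-H2 bond order of 0.42.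

B: And the two heavy-atom bonds?

A: For these, the bond order of N9-N8 at the transition state, 0.20, is smaller than that of C4-C1, 0.81. As shares of change: N9-N8 has made 80% of its change in bond order at the transition state, and C4-C1 has made 18% of its change in bond order.

B: So what is the average over all four?

A: By the calculation, the four forming and breaking bonds have made 49% of their change in bond order on average, and it gives a synchronicity of 0.75 at the transition state.

B: Do the two bonds that gain order show it at the saddle point?

A: The calculation gives a C2-N9 bond order of 1.43 at the transition state and an N8-C4 bond order of 1.46.

B: Now energies. By what convention?

A: Here energies are given in electronic energy at B3LYP-D3/TZVP in the gas phase, unless something else is named, and a barrier is counted from the reactant as the data set optimised it on its own. The energies are the RGD1 data set's own, at B3LYP-D3/TZVP; the set assigned the saddle point to this reaction with a trained classifier and reports no path followed from it at a DFT level; bond orders and charges are ours, at B3LYP-D3(BJ)/def2-SVP on the data set's geometries.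

B: How high is the climb?

A: The calculation gives a barrier of 73.3 kcal/mol in electronic energy at B3LYP-D3/TZVP in the gas phase (above the reactant as the data set optimised it on its own).

B: And between the two sides?

A: The calculation gives a 4.7 kcal/mol reaction energy in electronic energy at B3LYP-D3/TZVP in the gas phase (between the molecules of the two sides, each as the data set optimised it on its own). For the way back it gives a reverse barrier in electronic energy at B3LYP-D3/TZVP in the gas phase (above the separate products, each as the data set optimised it on its own) that comes to 68.5 kcal/mol.

B: Item by item, then. The barrier?

A: On the barrier: the blind forecast of 44.0 kcal/mol for the barrier in electronic energy at B3LYP-D3/TZVP in the gas phase (above the reactant as the data set optimised it on its own) came out 29.3 kcal/mol too low.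

B: The forming bond to hydrogen?

A: On its length: the blind forecast of 1.40 Å for C1-H2 at the transition state came out 0.03 Å too long, which counts as a hit.

B: The carbon-carbon bond?

A: On its length: the forecast of 2.10 Å for C4-C1 came out 0.51 Å too long.

B: And the position of the saddle point?

A: On that: the blind forecast that the transition state would be central holds: the transition state is central.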